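`C[Si](C)(C)[C:8](=[O:3])[CH:9]=[C:4]=[O:7].CO[C:6]#[CH:5]>>CO[c:6]1[o:3][c:8]([Si](C)(C)C)[cH:9][c:4](=[O:7])[cH:5]1`

`C[Si](C)(C)[C:8](=[O:3])[CH:9]=[C:4]=[O:7].C[C:6]#[CH:5]>>C[Si](C)(C)[c:8]1[o:3][c:6](C)[cH:5][c:4](=[O:7])[cH:9]1`

One class holds both reactions shown: taken from left to right as drawn, either one is a [4+2] cycloaddition of an alpha-oxoketene with an alkyne to a 4H-pyran-4-one.

Both reactions share one left-hand partner, the alpha-oxoketene: C8 carries a trimethylsilyl group and a double bond to O3, and its neighbour C9 is doubly bonded to C4, which is doubly bonded to O7. The second molecule on the left-hand side of each reaction is an alkyne, with a triple bond between C6 and C5, and C5 carries hydrogen. The right-hand side of each reaction holds one molecule, a six-membered ring of O3, C8, C9, C4, C5 and C6, with O7 on C4 outside the ring. Two bonds form, alike in both members: O3-C6 and C4-C5. No pair of bonded atoms is parted. O3-C8 drops to a single bond, and so does C9-C4. C8-C9 rises to a double bond. C6-C5 changes from triple to double. The one group changed stands on C6: a methoxy group, bonded through its oxygen, in the methoxy member, and a methyl group in the methyl member. On the left-hand side it sits on an end of the alkyne, on the right-hand side on the ring carbon bonded to O3 and C5. On both sides C6 is an atom whose bonds change.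

For both members the reaction energy is taken between the separate, relaxed molecules of the two sides, right-hand side less left-hand side; what is compared throughout is the reaction energy at B3LYP-D3(BJ)/def2-SVP in the gas phase; the same structures, optimised at B3LYP-D3(BJ)/def2-SVP, are used for both kinds of energy, and the harmonic frequencies come from that level; lower means further towards the negative; at 1.0 kcal/mol or less apart, two reaction energies are too close to call; free energy is meant at 298.15 K, with each molecule as an ideal gas at 1 atm; both reactions join two molecules into one; the entropy lost with the free motion of two molecules enters only the free energy, with a plus sign.

In electronic energy the methoxy member shows a reaction energy of -79.0 kcal/mol, the methyl member one of -67.9 kcal/mol: a difference of 11.1 kcal/mol, and the methoxy member lies lower.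

In free energy, -59.5 kcal/mol is computed as the reaction energy of the methoxy member, -49.2 kcal/mol as that of the methyl member: the methoxy member is lower in reaction energy by 10.3 kcal/mol.

The difference, the methyl member's reaction energy less the methoxy member's, is itself a reaction energy: that of a formal exchange, the methyl member's reaction run forwards and the methoxy member's run backwards.

As the kind of energy changes, the methoxy member's reaction energy shifts by +19.5 kcal/mol, the methyl member's by +18.7 kcal/mol: the difference goes from +11.1 kcal/mol to +10.3 kcal/mol, a change of 0.8 kcal/mol.

From 229 reactions of this class 333 pairs were formed and counted: one reaction energy shifts by 18.8 kcal/mol and a pair's difference by 0.5 kcal/mol (median sizes); in eight pairs out of ten the difference changes by 1.1 kcal/mol at most; a lower member is named in electronic energy in 217 pairs; in free energy that member stays lower in 201, gives way in none, and the call is too close in 16; this pair was itself counted.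

Given a further pair from this class, take the difference in free energy to be its value in electronic energy: within 1.1 kcal/mol of that value eight times out of ten; of the 217 ranked pairs the ranking survives in 201; for a single reaction energy the median shift is 18.8 kcal/mol, two times the difference's 0.5 kcal/mol or more; agreement between the two settings is counted; the accuracy of the harmonic treatment is a separate matter.

The rule, applied to this pair, misses by 0.8 kcal/mol, within the 1.1 kcal/mol allowed; and the methoxy member keeps the lower reaction energy from electronic energy to free energy.

How often such an estimate holds was counted on some computed cases of the class; for further cases it may hold less often.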